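What barrier and what transition state belong to the step `C[B:6](C)[C@@H:8]1[CH:4]=[CH:1][C:9](C)=[CH:3]1>>C[B:6](C)[C@H:4]1[CH:8]=[CH:3][C:9](C)=[CH:1]1`?

The forecaster could see the structures, the bonds that change, the level and the medium; it could see no number of the calculation. As drawn, from left to right, this step is a [1,5]-sigmatropic shift of a boryl group around a cyclopentadiene ring. The two sides of this step are mirror images of one molecule, which a drawing without stereo marks does not show: the step is degenerate.

The drawn reactant has a ring of five carbons with two double bonds and one methyl group. Its boron atom carries two further methyl groups. B6 is bonded to C8, and C8 has C4 and C3 as its neighbours in the ring. The double bonds of the reactant are C4-C1 and C9-C3, and the ring's methyl group stands on C9. Read across the arrow, B6-C4 forms and B6-C8 breaks. C8-C3 and C1-C9 rise to double bonds, and C4-C1 and C9-C3 drop to single bonds. So boron ends up on C4, next to the carbon it left.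

The forecaster reasoned that the empty p orbital on boron would be the decisive feature. It reasoned that boron could pass through a bridged arrangement over the edge between C8 and C4, bonded partly to both. The forecaster expected the other three ring carbons to hold an allyl-like pi system at that point. It thought that no electrons would have to enter an antibonding orbital and that the ring geometry should stay almost unchanged. The forecaster judged that the two methyl groups on boron would add only slight resistance. The forecaster concluded that the barrier should be low. The forecaster argued that the methyl group on C9 would lie one carbon away from the boron-bearing carbon on either side. It inferred that the two minima should be of equal energy and that the transition state should stand halfway between them. Each bond from boron to carbon was expected to be stretched past a normal single bond at that point. The forecaster pictured B6-C4 and B6-C8 as equally long partial bonds, and it expected a symmetric transition state.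

Now to the calculation. Barriers are counted from the reactant at its lowest located minimum; unless something else is named they are given in free energy (harmonic, 1 M), in the gas phase, at B3LYP-D3(BJ)/def2-SVP. The bond orders are of Wiberg's kind, in the IAO basis and the charges are IAO charges. The saddle point has a single imaginary frequency of 288i cm-1. B6-C4 makes up 50% of the stretching of the two forming and breaking bonds in the imaginary mode, and B6-C8 makes up 50% of the stretching of the two forming and breaking bonds in the imaginary mode. The calculation sets the two sides apart by a 0.0 kcal/mol reaction energy in free energy (harmonic, 1 M) between the separate, relaxed molecules of the two sides at B3LYP-D3(BJ)/def2-SVP in the gas phase. The climb comes out as a barrier of 5.5 kcal/mol in free energy (harmonic, 1 M) above the reactant at its lowest located minimum at B3LYP-D3(BJ)/def2-SVP in the gas phase. The blind forecast of 8.0 kcal/mol for the barrier in free energy (harmonic, 1 M) above the reactant at its lowest located minimum at B3LYP-D3(BJ)/def2-SVP in the gas phase came out 2.5 kcal/mol too high.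

Turning to the geometry, the bond to be broken enters the step with B6-C8 at 1.61 Å at the reactant end of the path, and the new bond leaves it with B6-C4 at 1.61 Å at the product end of the path. The optimised structure has B6-C4 at 1.79 Å at the transition state. The forecast of 1.93 Å for B6-C4 came out 0.14 Å too long, which counts as a hit. Its partner shows B6-C8 at 1.79 Å. The forecast of 1.93 Å for B6-C8 came out 0.14 Å too long, which counts as a hit.

The three atoms at the centre of the change start from B6 with a charge of 0.34 e at the reactant end of the path, C8 with a charge of -0.23 e and C4 with a charge of -0.14 e. Next come B6 with a charge of 0.28 e at the transition state, C8 with a charge of -0.19 e and C4 with a charge of -0.19 e.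

The two bonds to boron appear as B6-C4 with a bond order of 0.53 and B6-C8 with a bond order of 0.53. In the ring stand C8-C3 with a bond order of 1.29 and C4-C1 with a bond order of 1.29. Then come C1-C9 with a bond order of 1.42 and C9-C3 with a bond order of 1.42. B6-C4 has covered 54% of the way to its product bond order, and B6-C8 has covered 46% of the way to its product bond order. The two forming and breaking bonds have made 50% of their change in bond order on average. The blind forecast that the transition state would be central holds: the saddle point is central.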